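Exam question: for the step `C[C:6]1=[N+:2]([O-:5])CCC1.C/[CH:4]=[CH:1]\C(F)(F)F>>C[C@@:6]12CCC[N:2]1[O:5][C@@H:4](C)[C@H:1]2C(F)(F)F`, how far does the barrier of this one saddle point differ from level to level of theory?

Two bonds have to be made, C6-C1 and O5-C4. In the same step, C6-N2 drops to a single bond, and so does C1-C4. The structures show what these changes involve. On the left, C6 carries a methyl group and stands in a five-membered ring with N2 and three methylene carbons. N2 bears a formal positive charge and O5, attached to N2, a formal negative one. In the second reactant, C4 carries a methyl group and C1 a trifluoromethyl group. O5 thus ends up on the methyl-bearing alkene carbon, and C6 on the carbon with the trifluoromethyl group. The product holds a second five-membered ring beside the first, and the two rings share a bond.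

As drawn, from left to right, this step is a 1,3-dipolar cycloaddition of a nitrone to an alkene.

The saddle point is exo, with the methyl group on the alkene as the reference group. It and the minima on both sides were optimised at B3LYP-D3(BJ)/def2-SVP in the gas phase, and every other level is a single point on those geometries. What does the dispersion term do to the barrier? What does each change of level do to it, and how high is the barrier at each level? Unless something else is named, barriers are counted from the separated molecules and given in electronic energy, in the gas phase, at B3LYP-D3(BJ)/def2-SVP.

The shifts come before the barriers, beginning with the dispersion term in the geometry's own level. At B3LYP-D3(BJ)/def2-SVP, in electronic energy, the D3(BJ) dispersion term lowers the barrier, counted from the separated molecules, by 10.5 kcal/mol. The next level to take has the same basis set and another name in front of it. In electronic energy in the gas phase, the change from B3LYP-D3(BJ)/def2-SVP to ωB97X-D/def2-SVP//B3LYP-D3(BJ)/def2-SVP raises the barrier, counted from the separated molecules, by 1.9 kcal/mol. One further change then concerns the basis set of that level. In electronic energy in the gas phase, the change from B3LYP-D3(BJ)/def2-SVP to ωB97X-D/6-311+G(d,p)//B3LYP-D3(BJ)/def2-SVP raises the barrier, counted from the separated molecules, by 6.2 kcal/mol.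

Now for the barriers themselves, in the same order of levels, with the geometry's own level at the head of the line. The calculation assigns the step a barrier that comes to 5.8 kcal/mol above the separated molecules, in electronic energy at B3LYP-D3(BJ)/def2-SVP in the gas phase. The first single point brings a barrier that comes to 16.3 kcal/mol above the separated molecules, in electronic energy at B3LYP/def2-SVP//B3LYP-D3(BJ)/def2-SVP in the gas phase. The second brings a barrier that comes to 7.7 kcal/mol above the separated molecules, in electronic energy at ωB97X-D/def2-SVP//B3LYP-D3(BJ)/def2-SVP in the gas phase. The third brings a barrier that comes to 12.0 kcal/mol above the separated molecules, in electronic energy at ωB97X-D/6-311+G(d,p)//B3LYP-D3(BJ)/def2-SVP in the gas phase.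

What remains is the energy of the whole step, from the two reactants to the product, and how it stands at each of these levels.

The geometry's own level assigns the step a -26.9 kcal/mol reaction energy between the separate, relaxed molecules of the two sides, in electronic energy at B3LYP-D3(BJ)/def2-SVP in the gas phase. The first single point yields a -16.9 kcal/mol reaction energy between the separate, relaxed molecules of the two sides, in electronic energy at B3LYP/def2-SVP//B3LYP-D3(BJ)/def2-SVP in the gas phase. From the second comes a -33.8 kcal/mol reaction energy between the separate, relaxed molecules of the two sides, in electronic energy at ωB97X-D/def2-SVP//B3LYP-D3(BJ)/def2-SVP in the gas phase. The third yields a -28.1 kcal/mol reaction energy between the separate, relaxed molecules of the two sides, in electronic energy at ωB97X-D/6-311+G(d,p)//B3LYP-D3(BJ)/def2-SVP in the gas phase.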